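The forecaster thought first of the acetyl group on the diazo carbon. Here is the step it looked at: `CC(=O)[CH:4]=[N+:7]=[N-:3].C[C:8]#[C:9]C1CCC1>>CC(=O)[C@H:4]1[N:7]=[N:3][C:9](C2CCC2)=[C:8]1C`. The step drawn here, read from left to right, is a 1,3-dipolar cycloaddition of a diazo compound to an alkyne. Partner A is `CC(=O)[CH:4]=[N+:7]=[N-:3]`, which bears N3, C4 and N7, and partner B is `C[C:8]#[C:9]C1CCC1`, which bears C8 and C9. Two bonds form, C4-C8 and N3-C9, and a five-membered ring closes. That ring carries the acetyl group on C4, the methyl group on C8 and the cyclobutyl group on C9.

The forecaster reasoned that the acetyl group would draw electron density away from C4 and leave the dipole a poor nucleophile at carbon. That should make the climb harder than for a bare diazo compound. The forecaster judged that the methyl and cyclobutyl groups would each push electron density slightly toward the triple bond. The forecaster assumed that neither partner would be strongly polarized. The forecaster inferred a figure for the barrier from these points.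

The forecaster then turned to the two new bonds. The forecaster reasoned that C4 would be the more nucleophilic end of the dipole and that C8 would be the more accessible alkyne carbon, since its methyl group is small. The forecaster argued that N3 would be the less nucleophilic end and that the cyclobutyl group on C9 would hinder that approach. The forecaster concluded that C4-C8 should be the shorter of the two at the transition state. Both bonds should still be well stretched at that point. The forecaster pictured a transition state roughly midway between the reactants and the product, and it called the saddle point central.

Now to the calculation: unless something else is named, barriers are counted from the separated molecules and given in electronic energy, in the gas phase, at ωB97M-V/def2-TZVP//B3LYP-D3(BJ)/def2-SVP. The first figure on the climb is a 15.6 kcal/mol barrier in electronic energy above the separated molecules at B3LYP-D3(BJ)/def2-SVP in the gas phase. Next to it stands a 19.7 kcal/mol barrier in electronic energy above the separated molecules at ωB97M-V/def2-TZVP//B3LYP-D3(BJ)/def2-SVP in the gas phase. The blind forecast of 22.0 kcal/mol for the barrier in electronic energy above the separated molecules at ωB97M-V/def2-TZVP//B3LYP-D3(BJ)/def2-SVP in the gas phase lies 2.3 kcal/mol over the calculated value. For the whole step the computed result is a -49.4 kcal/mol reaction energy in electronic energy between the separate, relaxed molecules of the two sides at ωB97M-V/def2-TZVP//B3LYP-D3(BJ)/def2-SVP in the gas phase.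

The orbitals of the two partners can pair in two ways, and here the gap from the HOMO of partner A to the LUMO of partner B at B3LYP-D3(BJ)/def2-SVP, 8.1 eV, is larger than the gap from the HOMO of partner B to the LUMO of partner A at B3LYP-D3(BJ)/def2-SVP, 4.5 eV. Reaching the saddle point means bending both molecules, and the electronic distortion energy of partner A at B3LYP-D3(BJ)/def2-SVP in the gas phase, 22.5 kcal/mol, is larger than that of partner B, 12.2 kcal/mol. Set against this stands an electronic interaction energy of -19.0 kcal/mol between the two distorted partners at the transition state at B3LYP-D3(BJ)/def2-SVP in the gas phase.

The transition state studied here is the s-trans form, with the carbonyl oxygen on the side of its bond to C4 away from the double bond C4-N7. Its reacting atoms form a ring of five atoms, and the saddle point carries a single imaginary frequency of 454i cm-1. The optimised structure has C4-C8 measuring 2.27 Å at the transition state. The forecast of 2.20 Å for C4-C8 is 0.07 Å shorter than the calculated value and counts as a hit. The second new bond shows N3-C9 measuring 2.21 Å. The forecast of 2.55 Å for N3-C9 is 0.34 Å longer than the calculated value. The guess that C4-C8 would be shorter than N3-C9 at the transition state does not hold. The path ends with C4-C8 measuring 1.50 Å at the product end of the path and N3-C9 measuring 1.43 Å.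

How far have the bonds come at the saddle point? Here the bond orders are of Wiberg's kind, in the IAO basis and the charges are IAO charges, at B3LYP-D3(BJ)/def2-SVP. The bond order of C4-C8 at the transition state, 0.29, and that of N3-C9, 0.30, are about the same. The bonds of the starting molecules show a C4-N7 bond order of 1.25 at the transition state, a C8-C9 bond order of 2.43 and an N7-N3 bond order of 2.27. The two molecules carry a net charge of 0.01 e on partner A at the transition state and a net charge of -0.01 e on partner B at the transition state. C4-C8 stands at 29% of its change in bond order at the transition state, and N3-C9 stands at 27% of its change in bond order. On average the two forming bonds stand at 28% of their change in bond order. Along the path the bonds change in one stage. As to the place of the saddle point along that path, the blind forecast that the transition state would be central does not hold: the saddle point is early.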